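Which bonds change, and between which named atoms, in the step `[BH3-:1][NH3+:7].CC(C)(Cl)[CH:6]=[O:8]>>[BH2:1][NH2:7].CC(C)(Cl)[CH2:6][OH:8]`?

As drawn, from left to right, this step is a transfer of two hydrogens from an amine borane to a carbonyl group.

Boron atom B1 of `[BH3-:1][NH3+:7]` bears three hydrogens, H1 among them, and a formal negative charge; its neighbour N7 bears three hydrogens, H7 among them, and a formal positive charge. In the aldehyde `CC(C)(Cl)[CH:6]=[O:8]`, C6 carries one hydrogen, is double-bonded to O8 and is attached to a carbon bearing chlorine and two methyl groups. H1 passes from B1 to C6: B1-H1 breaks and H1-C6 forms. H7 passes from N7 to O8: H7-N7 breaks and H7-O8 forms. C6-O8 drops to a single bond. The products are `[BH2:1][NH2:7]`, drawn without formal charges, and the alcohol `CC(C)(Cl)[CH2:6][OH:8]`, in which C6 bears two hydrogens and O8 bears the former H7.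

The zero of every barrier is the separated molecules; the level is B3LYP-D3(BJ)/def2-SVP throughout, and the kind of energy is electronic; the geometries are those optimised in the gas phase, and a solvent model enters by single-point energies on them. For this step a barrier of 4.7 kcal/mol in a conductor-like polarizable continuum model of acetonitrile stands beside one of 6.1 kcal/mol in the SMD (solvation model based on density) continuum model of acetonitrile, and the shift is +1.4 kcal/mol. Looking at all 292 counted steps of this class, the shift of the barrier has +1.4 kcal/mol as its median and +1.1 kcal/mol to +1.6 kcal/mol as the span of eight in ten; this step is one of the counted; it lies within that span. When a further step of the class is taken up, the barrier in the SMD model of acetonitrile is estimated as the one in the conductor-like model of acetonitrile plus 1.4 kcal/mol, the margin being 0.3 kcal/mol, the span's greatest distance from the median; the margin takes up the spread of the shift: how near a continuum model comes to a real solvent is another matter. For the step at hand, 4.7 kcal/mol plus 1.4 kcal/mol gives 6.1 kcal/mol, the very value computed in the SMD model of acetonitrile, to the tenth; had nothing been added, 1.4 kcal/mol would lie between the two.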